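Two bonds matter in `CO[C:8]1=[C:5](C)[C@@H:7]2[O:3][C:4](=O)[C@@:6]1(F)[CH:1]=[CH:11]2`, C6-C4 and C7-O3: both break, carbon dioxide leaves, and the carbon ring ends up as the benzene ring of `COc1c(C)cccc1F`. Nothing new has to be made, as no bond forms in the drawn reaction. The partner compound is `C[C:5]1=[C:8](c2ccccc2)[C@@:6]2(F)[C:4](=O)[O:3][C@@H:7]1[CH:11]=[CH:1]2`. It carries a phenyl group on C8 where the other compound carries a methoxy group, and the rest of the molecule is unchanged. C8 holds neither of the breaking bonds. It sits directly next to C6, one end of C6-C4, and it is joined through C5 to C7, one end of C7-O3. What does a swap at that spot do to the barrier? Does it touch C6-C4, the bond next door, and does it reach as far as C7-O3?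

Energies are given in electronic energy at ωB97M-V/def2-TZVP//B3LYP-D3(BJ)/def2-SVP in the gas phase, unless something else is named, and a barrier is counted from the minimum at the reactant end of the path. From the methoxy member to the phenyl member the barrier in electronic energy above the minimum at the reactant end of the path at ωB97M-V/def2-TZVP//B3LYP-D3(BJ)/def2-SVP in the gas phase goes up by 2.4 kcal/mol, from 17.1 kcal/mol to 19.5 kcal/mol.

Now to the two transition states, bond by bond. Charges are IAO charges and bond orders are Wiberg bond orders in the IAO basis, at B3LYP-D3(BJ)/def2-SVP. Take C6-C4, the bond beside the changed group, and hold it against C7-O3 in each compound. At the transition state of the methoxy member, C6-C4 is less advanced than C7-O3, and C7-O3 is further along than C6-C4 at the transition state of the phenyl member. How evenly do the two bonds go in each case? The synchronicity at the transition state of the methoxy member, 0.61, is smaller than that at the transition state of the phenyl member, 0.74. What charge sits on C6, the atom nearest the swap? The charge on C6 at the transition state of the phenyl member, 0.24 e, is more positive than that at the transition state of the methoxy member, 0.21 e. Elsewhere in the reacting part of the molecule, the two members are about the same in the mean share of their change in bond order that the two breaking bonds have made, the charge on C7, the charge on O3 and the charge on C4, all at the transition state. Where do these saddle points stand on the path? The transition state is early in both members.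

And where does the step end, once carbon dioxide has gone and the benzene ring stands? The reaction energy in electronic energy between the minima at the two ends of the path at ωB97M-V/def2-TZVP//B3LYP-D3(BJ)/def2-SVP in the gas phase for the methoxy member, -49.5 kcal/mol, is lower than that for the phenyl member, -48.4 kcal/mol. For a last look at the energies, the calculation also has a barrier of 11.6 kcal/mol in electronic energy above the minimum at the reactant end of the path at B3LYP-D3(BJ)/def2-SVP in the gas phase for the methoxy member, beside a barrier of 14.7 kcal/mol in electronic energy above the minimum at the reactant end of the path at B3LYP-D3(BJ)/def2-SVP in the gas phase for the phenyl member.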